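Notes to self on one step: `C/[N+:6]([CH2-:5])=[CH:7]/[C:8](C)=O.C[CH:3]=[CH2:2]>>C[N:6]1[CH2:5][CH2:2][C@H:3](C)[C@H:7]1[C:8](C)=O`.

The forecaster thought the negative charge would sit mainly on C5, the bare methylene end, which is probably mistaken, as the usual picture puts that charge mainly on C7 and the acetyl oxygen. It reasoned that the acetyl group on C7 would drain electron density from the other end.

As drawn, from left to right, this step is a 1,3-dipolar cycloaddition of an azomethine ylide to an alkene.

Partner A is `[CH2-:5]/[N+:6](C)=[CH:7]\[C:8](C)=O`, which bears C5, N6, C7 and C8, and partner B is `[CH2:2]=[CH:3]C`, which bears C2 and C3. Reading the drawing: C2 is the terminal carbon of partner B, C3 carries its methyl group, and C7 carries the acetyl group, whose carbonyl carbon is C8. Two bonds form, C7-C3 and C5-C2. The drawn product is a ring of five atoms, one of them nitrogen.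

The forecaster expected C5 to reach for C2 as the exposed end of partner B. It reasoned that C7-C3 would stay the longer contact because C7 should be the less nucleophilic end (probably a mistake, as the enolate-like end is usually the more nucleophilic one) and the substituents on C7 and C3 should stand in each other's way. The forecaster expected C5-C2 to be moderately short at the transition state and C7-C3 to be clearly longer.

The barrier came next in its reasoning. The forecaster argued that partner B would bring no activating group. It reasoned that the acetyl group would stabilise the ylide and that the pairing would therefore be mismatched. It also expected that some conjugation of the dipole would have to be given up on the way to the transition state. The forecaster concluded that all this would have to be paid for in a climb from the weakly bound complex of the two partners.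

Last came the look of the transition state. The forecaster reasoned that both new bonds would still be above their final lengths while C5 and C2 would already be pyramidalizing. It judged that the transition state would be central.

Now to the calculation. The path runs in one stage, and the saddle point has a single imaginary frequency of 373i cm-1. The transition state is endo, with the acetyl carbonyl group s-cis to the reacting N6-C7 double bond.

Start with the distances. The optimised structure has C5-C2 measuring 2.20 Å at the transition state. The forecast of 2.20 Å for C5-C2 turned out exactly right, which counts as a hit. The other contact comes out as C7-C3 measuring 2.53 Å. The forecast of 2.42 Å for C7-C3 turned out 0.11 Å too short, which counts as a hit. For scale, the path ends with C5-C2 measuring 1.54 Å at the product end of the path and C7-C3 measuring 1.58 Å. The imaginary mode is worth a look too: of the stretching of the two forming bonds in the imaginary mode, C5-C2 makes up 71%.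

How far have the bonds come? Here by bond order is meant the Wiberg bond order in the IAO basis, by charge the IAO charge, at B3LYP-D3(BJ)/def2-SVP. The two forming bonds carry a bond order of 0.38 for C5-C2 at the transition state and a bond order of 0.23 for C7-C3. C5-C2 has covered 37% of the way to its product bond order, and C7-C3 has covered 23% of the way to its product bond order. The two forming bonds have made 30% of their change in bond order on average, and the structure has a synchronicity of 0.77 at the transition state. As for the look of the saddle point, the blind forecast that the transition state would be central does not hold: this is an early transition state.

Elsewhere in the frame, the same structure has a bond order of 1.57 for C3-C2 at the transition state, a bond order of 1.34 for C5-N6 and a bond order of 1.17 for C7-C8. Charge moves between the partners as well: partner A has given up 0.04 e of charge at the transition state, and partner B has taken up 0.04 e of charge at the transition state. On the frontier orbitals, the gap from the HOMO of partner A to the LUMO of partner B at B3LYP-D3(BJ)/def2-SVP, 5.6 eV, and the gap from the HOMO of partner B to the LUMO of partner A at B3LYP-D3(BJ)/def2-SVP, 5.8 eV, are about the same.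

Now the energies. The setting, unless another is named: electronic energy, PBE0-D3(BJ)/def2-TZVP//B3LYP-D3(BJ)/def2-SVP, the gas phase, with a barrier measured from the complex of the two partners. Over the whole step the calculation has a reaction energy that comes to -45.8 kcal/mol between the minima at the two ends of the path, in electronic energy at PBE0-D3(BJ)/def2-TZVP//B3LYP-D3(BJ)/def2-SVP in the gas phase.

What does it cost to bend the partners into their saddle-point shapes, and what comes back? The 11.2 kcal/mol of electronic energy to distort partner A, the 7.6 kcal/mol of electronic energy to distort partner B and the electronic interaction energy of -16.1 kcal/mol between them add up to the barrier of 2.7 kcal/mol in electronic energy above the separated molecules at B3LYP-D3(BJ)/def2-SVP in the gas phase.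

For the climb itself, the calculation arrives at a barrier of 7.9 kcal/mol above the complex of the two partners, in electronic energy at PBE0-D3(BJ)/def2-TZVP//B3LYP-D3(BJ)/def2-SVP in the gas phase. The blind forecast of 16.0 kcal/mol for the barrier in electronic energy above the complex of the two partners at PBE0-D3(BJ)/def2-TZVP//B3LYP-D3(BJ)/def2-SVP in the gas phase turned out 8.1 kcal/mol too high.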